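Notes to self on this fragmentation. The reactant is `[H]/N=[CH:2]/[N:5](N)[CH:1]=O`. N5 is the hub: it carries an amino group, the formyl carbon C1 with its oxygen, and the carbon C2. C2 in turn is double-bonded to an imine nitrogen and bears H2. The products are `O=[CH2:1]` and `N=[C:2]=[N:5]N`. Reading one side against the other gives the bookkeeping. C2-H2 breaks. C1-H2 forms. N5-C1 breaks. N5-C2, drawn single in the reactant, rises to a double bond in the cumulated product. The four reacting atoms C1, H2, C2 and N5 make a ring of four atoms at the transition state.

What would one expect from the drawing alone? The forecaster reasoned that a hydrogen shift across so small a ring, joined to a bond cleavage, should cost a lot of energy. It reasoned that H2 would be mildly hydridic and C1 electrophilic, so the hydrogen transfer should be the opening motion. The forecaster pictured N5-C1 lengthening only once H2 would be mostly across. It therefore expected C1-H2 to change before N5-C1, and it expected a path through a single saddle point in two recognizable stages. The forecaster thought that the balance of bonds given up and bonds gained should push the transition state toward the product side, and so it guessed a late one.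

Conventions before any number: what follows is electronic energy at B3LYP-D3(BJ)/def2-SVP in the gas phase wherever nothing else is named, with each barrier counted from the minimum at the reactant end of the path. Also, the bond orders are of Wiberg's kind, in the IAO basis.

Now walk the path from the reactant end. The thing to watch at the opening point is where H2 stands between its two carbons: at 24% of the stretch of the path in which the bonds change the electronic energy at B3LYP-D3(BJ)/def2-SVP in the gas phase is 33.5 kcal/mol above the minimum at the reactant end of the path, with C1-H2 at 2.06 Å (bond order 0.02), C2-H2 at 1.11 Å (0.89), N5-C1 at 1.47 Å (0.93).

Next question: where is the top? For the saddle point the calculation finds a barrier of 80.0 kcal/mol in electronic energy above the minimum at the reactant end of the path at B3LYP-D3(BJ)/def2-SVP in the gas phase. A single-point check on the same geometry returns a barrier of 84.7 kcal/mol in electronic energy above the minimum at the reactant end of the path at ωB97M-V/def2-TZVP//B3LYP-D3(BJ)/def2-SVP in the gas phase. As for location, the transition state comes at 53% of the stretch of the path in which the bonds change. On the height, the blind forecast of 58.0 kcal/mol for the barrier in electronic energy above the minimum at the reactant end of the path at B3LYP-D3(BJ)/def2-SVP in the gas phase lies 22.0 kcal/mol under the calculated value. The blind forecast that the transition state would be late holds: judged by how far the bond changes have come, the transition state is late.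

How do the two bonds to H2 behave relative to each other? In the calculation, along the path C2-H2 and C1-H2 change together. For the remaining bond at the saddle point, at the transition state, C1-H2 is further along than N5-C1. Now the sequence. The blind forecast that C1-H2 would change before N5-C1 along the path has the numbers leaning its way: they put C1-H2 ahead at the transition state, though not by enough on every measure for a firm call. Regarding the number of stages: the forecast that the path would run in two stages does not hold: along the path the bonds change in one stage.

What is left to look at is the product end, in particular how separated the formaldehyde carbon is from N5 there: at 99% of the stretch of the path in which the bonds change the electronic energy at B3LYP-D3(BJ)/def2-SVP in the gas phase is 51.0 kcal/mol above the minimum at the reactant end of the path, with C1-H2 at 1.12 Å (bond order 0.90), C2-H2 at 2.56 Å (0.00), N5-C1 at 2.10 Å (0.19).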